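`c1ccc([N+:7](=[CH2:2])[O-:3])cc1.CC(=O)N[CH:4]=[CH2:8]`

One reactant has its phenyl group on N7, which also bears O3 and is double-bonded to the methylene carbon C2. The other reactant carries its acetamido group on C4, through the amide nitrogen, and C4 is double-bonded to the terminal methylene carbon C8. As drawn, the step is `c1ccc([N+:7](=[CH2:2])[O-:3])cc1.CC(=O)N[CH:4]=[CH2:8]>>CC(=O)N[C@@H:4]1[CH2:2][N:7](c2ccccc2)[O:3][CH2:8]1`. The step drawn here, read from left to right, is a 1,3-dipolar cycloaddition of a nitrone to an alkene. C2-C4 and O3-C8 form, so C2 ends up bonded to the carbon with the acetamido group and O3 to the methylene end. C2-N7 drops to a single bond and C4-C8 drops to a single bond. N7 keeps its phenyl group and stands in the new ring between C2 and O3. The formal charges on N7 and O3 are gone in the product. The product `CC(=O)N[C@H]1CON(c2ccccc2)C1` is a saturated ring of five atoms, with one nitrogen, one oxygen and three carbons.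

The forecaster judged the barrier from the pairing of a simple phenyl-bearing nitrone with an unactivated alkene carrying a donor group. It reasoned that an electronic energy without thermal corrections should sit on the low side of a free-energy barrier. The forecaster reasoned that two pi bonds traded for two sigma bonds should leave the step clearly downhill. It thought that lost conjugation of the nitrone with its phenyl group, and of the alkene with the amide nitrogen, should cost some of that gain.

With the structures read, the next question is how high the climb to the saddle point is. Unless something else is named, barriers are counted from the separated molecules and given in electronic energy, in the gas phase, at ωB97M-V/def2-TZVP//B3LYP-D3(BJ)/def2-SVP. The calculation gives a barrier of 8.4 kcal/mol at ωB97M-V/def2-TZVP//B3LYP-D3(BJ)/def2-SVP in the gas phase, in electronic energy, above the separated molecules. The blind forecast of 14.0 kcal/mol for the barrier in electronic energy above the separated molecules at ωB97M-V/def2-TZVP//B3LYP-D3(BJ)/def2-SVP in the gas phase came out 5.6 kcal/mol too high.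

A further question is how far this number depends on the method applied to the same geometries. The barrier in electronic energy above the separated molecules in the gas phase, always with the saddle point and the minima on both sides as optimised at B3LYP-D3(BJ)/def2-SVP, comes to 3.0 kcal/mol at B3LYP-D3(BJ)/def2-SVP, 2.4 kcal/mol at B3LYP-D3(BJ)/6-31G(d), 4.8 kcal/mol at M06-2X/6-31G(d) and 8.4 kcal/mol at ωB97M-V/def2-TZVP. The first comparison keeps the functional and changes the basis set: from B3LYP-D3(BJ)/def2-SVP to B3LYP-D3(BJ)/6-31G(d)//B3LYP-D3(BJ)/def2-SVP the barrier, counted from the separated molecules, moves by 0.6 kcal/mol: the two values count as about the same; both barriers are in electronic energy in the gas phase. In the second comparison, with functional and basis set both changed, from B3LYP-D3(BJ)/def2-SVP to M06-2X/6-31G(d)//B3LYP-D3(BJ)/def2-SVP the barrier, counted from the separated molecules, rises by 1.8 kcal/mol; both barriers are in electronic energy in the gas phase.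

Beyond the saddle point the path leads to the ring. The minima at its two ends differ by a -29.5 kcal/mol reaction energy at ωB97M-V/def2-TZVP//B3LYP-D3(BJ)/def2-SVP in the gas phase, in electronic energy, between the minima at the two ends of the path. The geometry's own level yields a -23.6 kcal/mol reaction energy at B3LYP-D3(BJ)/def2-SVP in the gas phase, in electronic energy, between the minima at the two ends of the path. The relaxed molecules show a -37.6 kcal/mol reaction energy at ωB97M-V/def2-TZVP//B3LYP-D3(BJ)/def2-SVP in the gas phase, in electronic energy, between the separate, relaxed molecules of the two sides. The blind forecast of -28.0 kcal/mol for the reaction energy in electronic energy between the separate, relaxed molecules of the two sides at ωB97M-V/def2-TZVP//B3LYP-D3(BJ)/def2-SVP in the gas phase came out 9.6 kcal/mol too high.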